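On the left of `Cc1cc[c:6]([CH-:9][O:2][CH2:3][CH:1]=[CH2:8])cc1>>Cc1cc[c:6]([C@H:9]([CH2:8][CH:1]=[CH2:3])[O-:2])cc1` the formal negative charge stands on C9, which carries one hydrogen, the oxygen O2 and, through C6, a para-methylphenyl ring. O2 links C9 to C3, a methylene carbon, and C3 is joined to C1, the inner carbon of a terminal vinyl group whose outer methylene end is C8. The group on oxygen is therefore an allyl group, and C9 and C8 stand at the two ends of a chain of five atoms: C9, O2, C3, C1, C8. On the right, C9 keeps its hydrogen and its ring, bears O2 as an alkoxide oxygen, and is bonded to C8. The formal negative charge stands on O2 there. Read against each other, the two sides show one bond made and one bond lost: C8-C9 forms and C3-O2 breaks. The double bond of the allyl group changes its place as well: C1-C3 rises to a double bond and C8-C1 drops to a single bond. The two methylene carbons thus swap roles. C3 begins as the carbon on oxygen and ends as the terminal methylene of a new vinyl group, whereas C8 begins as a terminal methylene and ends as the link between C9 and C1. The allyl group has therefore travelled from O2 to C9 and is attached through its other end. The para-methylphenyl ring and its methyl group are drawn alike on both sides, and C9 is drawn with a defined configuration in the product. How high is the barrier to this reorganisation?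

No structure was relaxed in a solvent: each number there rests on single points at the gas-phase geometries and is set against the gas phase; energies are electronic, at B3LYP-D3(BJ)/def2-SVP, the barrier counted from the minimum at the reactant end of the path; 0.5 kcal/mol or less counts as about the same. In the calculation, the rearrangement of this anion has a barrier of 3.1 kcal/mol in the gas phase. In the conductor-like model acetonitrile raises the barrier by 2.6 kcal/mol and toluene raises it by 1.4 kcal/mol. In SMD acetonitrile raises the barrier by 3.2 kcal/mol and toluene raises it by 1.1 kcal/mol. Between the conductor-like model and SMD the barrier differs most for acetonitrile: by 0.6 kcal/mol, SMD's being the higher. By charge is meant the IAO charge. The labelled atoms are the carbanion carbon C9, its ring neighbour C6, the ether oxygen O2 and the allyl carbons C3, C1 and C8; at them C8-C9 forms, C3-O2 breaks, C1-C3 rises to a double bond and C8-C1 drops to a single bond, while C9-C6 is a single bond as drawn on both sides. At the transition state the labelled atoms bear 0.13 e more charge, signs aside, than at the reactant end of the path. Take 100 steps computed alike whose labelled atoms bear over 0.10 e more charge, signs aside, at the transition state: acetonitrile in the conductor-like model lowers the barrier in 64 of them, leaves it about the same in 21 and raises it in 15; this step is among the 15 with the higher barrier; in SMD acetonitrile raises this step's barrier.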